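`C/[CH:5]=[CH:4]/[CH:7]=[CH2:3].C[C:1]#[C:9]C#N>>C[C@@H:5]1[CH:4]=[CH:7][CH2:3][C:9](C#N)=[C:1]1C`

`CC(=O)O/[CH:5]=[CH:4]/[CH:7]=[CH2:3].C[C:1]#[C:9]C#N>>CC(=O)O[C@@H:5]1[CH:4]=[CH:7][CH2:3][C:9](C#N)=[C:1]1C`

Each of the two reactions drawn here, read from left to right, is a Diels-Alder reaction with an alkyne as the dienophile.

In the methyl member and the acetoxy member alike, the alkyne is one and the same molecule: C1 and C9 are joined by a triple bond, with a methyl group on C1 and a cyano group on C9. The diene chain is also shared. C3 is a terminal methylene carbon double-bonded to C7, C7 is joined by a single bond to C4, and C4 is double-bonded to C5. Two bonds form in each reaction, C3-C9 and C5-C1, and no bond breaks as drawn. In the same step, C3-C7 and C4-C5 each drop to a single bond, C7-C4 rises to a double bond, and C9-C1 changes from a triple to a double bond. The one group that is changed stands on C5: a methyl group in the methyl member, and in the acetoxy member an acetoxy group attached through its ester oxygen. C5 is itself a reacting atom, the end of the diene chain that gains the new bond to C1. Each product is a ring of six carbons, in the order C1, C5, C4, C7, C3, C9. In that ring, C5 carries one hydrogen and the varied group, C3 is a methylene carbon, and C9 and C1 keep the cyano and methyl groups.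

The numbers compared are barriers at B3LYP-D3(BJ)/def2-SVP in the gas phase; a barrier means, for both members, the height above the separated molecules; which barrier is the lower is said only for gaps over 1.0 kcal/mol; no structure is optimised anew for the other kind of energy: geometries and harmonic frequencies are those of B3LYP-D3(BJ)/def2-SVP; a free energy here means 298.15 K and an ideal gas at 1 atm for every molecule; the free energy, unlike the electronic energy, counts that two separate molecules give up free motion to reach one saddle point.

The barriers in electronic energy are 18.7 kcal/mol for the methyl member and 15.9 kcal/mol for the acetoxy member; the acetoxy member's is the lower by 2.8 kcal/mol.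

In free energy, the methyl member has a barrier of 32.2 kcal/mol and the acetoxy member one of 29.6 kcal/mol: the acetoxy member has the lower barrier, by 2.6 kcal/mol.

Between electronic energy and free energy the two barriers move by +13.5 kcal/mol (the methyl member) and +13.7 kcal/mol (the acetoxy member): the gap (the acetoxy member's barrier less the methyl member's) goes from -2.8 kcal/mol to -2.6 kcal/mol and so moves by 0.2 kcal/mol.

Taking the counted pairs of the class together, 215 pairs of 239 reactions, by size, the median move is 12.5 kcal/mol for a barrier and 0.4 kcal/mol for a gap, and eight gaps of ten move by 0.7 kcal/mol or less; where the gap is called in electronic energy, in 138 pairs, the order holds in free energy in 126, turns in none and is too close to call in 12; the class's count takes in this pair too.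

Should a further pair of this class come up, the gap in free energy is usually found within 0.7 kcal/mol of the gap in electronic energy; a barrier by itself moves by 12.5 kcal/mol in the median, at least twice as far as a gap (0.4 kcal/mol); these numbers are on the change of the kind of energy alone, not on how true the harmonic treatment is.

With 0.2 kcal/mol, the move of this pair's gap lies within the allowance of 0.7 kcal/mol; the order of the two holds, with the acetoxy member the lower in electronic energy as in free energy.

How often such an estimate holds was counted on some computed cases of the class; for further cases it may hold less often.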